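`C=[C:4]1[O:1][C:2](=O)[C@@:3]1(C)C(OC)OC`

The bonds to be made and broken all lie among four labelled atoms, O1, C2, C3 and C4, in the reaction `C=[C:4]1[O:1][C:2](=O)[C@@:3]1(C)C(OC)OC>>C=[C:4]=[O:1].COC(OC)[C:3](C)=[C:2]=O`. The step drawn here, read from left to right, is a [2+2] cycloreversion of a 4-alkylidene beta-lactone to two ketenes. The reactant, `C=[C:4]1[O:1][C:2](=O)[C@@:3]1(C)C(OC)OC`, is a lactone with a four-membered ring. In ring order, O1 is bonded to C2, C2 to C3, C3 to C4, and C4 back to O1. C2 is the carbonyl carbon of the lactone and bears an exocyclic oxygen through a double bond. O1 is the ring oxygen, bonded to that carbonyl carbon and to C4. C4 bears an exocyclic methylene group through a double bond. C3 is a quaternary carbon and a stereocentre, drawn with a defined configuration: beyond its two ring neighbours it bears a methyl group and a dimethoxymethyl group, whose carbon holds two methoxy groups and one hydrogen. The methyl group, the dimethoxymethyl group, the methylene group and the carbonyl oxygen carry no labels, and their bonds stay as drawn on both sides of the reaction.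

Two bonds break: C3-C4, which joins the quaternary carbon to the methylene-bearing carbon, and C2-O1, the acyl-oxygen bond of the lactone. These two bonds share no atom. The remaining two ring bonds stay in place: C3-C2 rises to a double bond, and O1-C4 rises to a double bond. The ring is lost, and one molecule becomes two. In `C=[C:4]=[O:1]`, the parent ketene, C4 now bears the methylene group and a double bond to O1. In `COC(OC)[C:3](C)=[C:2]=O`, C3 now bears the methyl group, the dimethoxymethyl group and a double bond to C2, and it is no longer a stereocentre.

In this class one molecule passes through the saddle point; level, geometries and harmonic frequencies: B3LYP-D3(BJ)/def2-SVP; an ideal gas, 298.15 K, 1 atm; barriers count from the reactant at its lowest located minimum. From electronic to Gibbs free energy a barrier adds three changes: zero-point energy, thermal enthalpy, and entropy times minus the temperature. The barrier goes from 48.5 kcal/mol in electronic energy to 45.2 kcal/mol in free energy: by -3.3 kcal/mol. The entropy term alone comes to -0.8 kcal/mol: a single molecule keeps its translation and nearly all its rotation on the way to the saddle point. 55 reactions of the class are counted: their median correction is -3.2 kcal/mol, and four of five run from -3.7 kcal/mol to -2.8 kcal/mol; here it lies inside that range. For a further reaction of the class: its electronic barrier less 3.2 kcal/mol, margin 0.5 kcal/mol: enough in at least four of five counted reactions. Here: 45.3 kcal/mol with the median correction, 45.2 kcal/mol by the calculation: 0.1 kcal/mol apart, inside the margin.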